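Which bonds have to be made and broken in `[CH3:8][OH:3].CC/[CH:4]=[N:7]/C>>[CH2:8]=[O:3].CC[CH2:4][NH:7]C`, and how high is the barrier to doing it?

Two bonds have to be made, H8-C4 and H3-N7, and two have to be broken, H8-C8 and O3-H3. The step drawn here, read from left to right, is an uncatalysed transfer of two hydrogens from an alcohol to an imine.

Let us take the two molecules one at a time. The alcohol is methanol, `[CH3:8][OH:3]`. Its carbon, C8, carries three hydrogens and O3. One of those hydrogens is H8, and the other two stay on C8 in this step. Its oxygen, O3, carries C8 and H3 and nothing else.

The imine is `CC/[CH:4]=[N:7]/C`. Its carbon, C4, carries one hydrogen, an ethyl group and the double bond to N7. Its nitrogen, N7, carries a methyl group besides that double bond, and it has no hydrogen of its own. None of the species on either side carries a formal charge, and none contains a ring.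

Now look at how the atoms pair up. H8 passes between two carbons, C8 and C4, while H3 passes between oxygen and nitrogen, O3 and N7. The two atoms that give up hydrogen are bonded to each other, and so are the two atoms that take it up. C8-O3 rises to a double bond, and C4-N7 drops to a single bond. No bond between heavy atoms forms across the two molecules, and the methyl and ethyl groups stay as drawn.

What comes out is formaldehyde, `[CH2:8]=[O:3]`, and the secondary amine `CC[CH2:4][NH:7]C`, whose C4 now bears the former H8 and whose N7 now bears the former H3.

Both barriers are electronic energies in the gas phase, counted from the separated molecules, on geometries from B3LYP-D3(BJ)/def2-SVP. Between B3LYP-D3(BJ)/def2-SVP and B3LYP-D3(BJ)/def2-TZVP this step's barrier moves by +4.8 kcal/mol: from 20.3 kcal/mol to 25.1 kcal/mol. That move has a median of +5.8 kcal/mol in its class (92 steps computed alike) and runs from +5.0 kcal/mol to +6.7 kcal/mol in eight of ten: this step lies under the lower end of that span. In eight of ten or more of these steps the class's median, added to the barrier at B3LYP-D3(BJ)/def2-SVP, gave the barrier at B3LYP-D3(BJ)/def2-TZVP to within 0.9 kcal/mol: on a next step of the class computed alike allow for that much. This step's own sum, 26.1 kcal/mol, misses its barrier at B3LYP-D3(BJ)/def2-TZVP by 1.0 kcal/mol: more than the allowance; without the median added the miss is 4.8 kcal/mol; this step is itself among the 92 steps counted.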